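How far does the barrier to opening this four-membered ring move when a single group on it is swapped?

Draw the trimethylsilyl member first: `C[Si](C)(C)[C@@:3]1(C)[CH2:4][CH:2]=[N:9]1>>C[Si](C)(C)/[C:3](C)=[N:9]/[CH:2]=[CH2:4]`. Read the ring off it. C3 carries a methyl and the trimethylsilyl group and is bonded to C4 and N9. C4 is a methylene bonded to C2, and C2 is double-bonded to N9. As drawn, C4-C3 breaks and the ring opens to a chain. C4-C2 rises to a double bond, N9-C3 rises to a double bond, and C2-N9 drops to a single bond.

Now the partner, the acetoxy member: `CC(=O)O[C@:3]1(C)[CH2:4][CH:2]=[N:9]1`. The ring is the same, and so is the methyl on C3. The one swap is trimethylsilyl for acetoxy, so in one member C3 is bonded to silicon and in the other to oxygen. The change stands directly on C3, an atom that loses a bond and ends up double-bonded to N9.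

Open questions, then. What does the swap do to the barrier? Does the breaking bond look any different at the transition state? What about the charge on C3, and the energy at the end of the step?

Here the level is ωB97M-V/def2-TZVP//B3LYP-D3(BJ)/def2-SVP in the gas phase, energies are told in electronic energy and a barrier is measured from the reactant at its lowest located minimum, save where something else is named. On the barrier itself, from the acetoxy member to the trimethylsilyl member the barrier in electronic energy above the reactant at its lowest located minimum at ωB97M-V/def2-TZVP//B3LYP-D3(BJ)/def2-SVP in the gas phase goes up by 7.8 kcal/mol, from 33.3 kcal/mol to 41.1 kcal/mol.

Next, the two transition states. Charges are IAO charges and bond orders are Wiberg bond orders in the IAO basis, at B3LYP-D3(BJ)/def2-SVP. Where does each one sit along the path? The transition state is central in both members.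

The one bond drawn as breaking is C4-C3, with C4 as its methylene end. How far has that bond gone, and what charge does C4 carry? The two members are about the same in the share of its change in bond order that C4-C3 has made and the charge on C4, all at the transition state.

Then C3, the carbon that holds the swapped group. The charge on C3 at the transition state of the acetoxy member, 0.35 e, is more positive than that at the transition state of the trimethylsilyl member, -0.06 e.

On to the end of the step, each reactant against its open chain. The reaction energy in electronic energy between the reactant and the product, each at its lowest located minimum at ωB97M-V/def2-TZVP//B3LYP-D3(BJ)/def2-SVP in the gas phase for the acetoxy member, -4.7 kcal/mol, is lower than that for the trimethylsilyl member, -2.3 kcal/mol.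

Last, the same two barriers again, read at the level of the geometries. The barrier in electronic energy above the reactant at its lowest located minimum at B3LYP-D3(BJ)/def2-SVP in the gas phase for the acetoxy member, 28.8 kcal/mol, is lower than that for the trimethylsilyl member, 36.8 kcal/mol.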